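The forecaster thought at once of a methoxy group sliding across the azo unit. In `[H]/N=[C:4](/[N:6]=[N:3]/C)[O:9]C` the oxygen O9 is bonded to the carbon C4, C4 is bonded to N6, and N6 is joined to N3, which carries a methyl group. In `C[O:9][N:3](C)[N:6]=[C:4]=N` the same oxygen stands on N3. C4-O9 breaks and O9-N3 forms, and the four atoms C4, N6, N3 and O9 make up the ring of the transition state.

How costly would such a shift be? The forecaster reasoned that an oxygen bridging two atoms kept apart by a third would pay for the tight ring. It thought that the electron count in the ring would suit a concerted shift poorly. The lone pairs on the oxygen and the push from the imine nitrogen were expected to help, but the forecaster judged that this help would be small. A high barrier was what it guessed.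

Where on the path would the saddle point lie? The forecaster assumed that a strong bond to carbon would be given up for a weaker bond to nitrogen, while the cumulated product was expected to give something back. It concluded that the transition state should be central. For the two bonds to oxygen it pictured a bridging atom that would stand at nearly equal, stretched distances from both partners.

The geometry comes before the energy. In the starting minimum the optimised structure has C4-O9 measuring 1.35 Å at the reactant end of the path. At the saddle point the same bond appears as C4-O9 measuring 1.86 Å at the transition state. On this length, the forecast of 1.90 Å for C4-O9 came out 0.04 Å too long, which counts as a hit.

The new bond is the next question. The saddle point shows O9-N3 measuring 1.90 Å, and the path ends with O9-N3 measuring 1.42 Å at the product end of the path. The blind forecast of 1.85 Å for O9-N3 at the transition state came out 0.05 Å too short, which counts as a hit.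

How far have the bonds come? A word on the scheme is needed here: bond orders are Wiberg bond orders in the IAO basis and charges are IAO charges, at B3LYP-D3(BJ)/def2-SVP. By that count, C4-O9 has covered 61% of the way to its product bond order at the transition state, and O9-N3 has covered 53% of the way to its product bond order. For the pair, the two forming and breaking bonds have made 57% of their change in bond order on average. As to the place of the saddle point, the blind forecast that the transition state would be central holds: the transition state is central.

What remains is the height. The convention is this: unless something else is named, an energy here is an electronic energy at ωB97M-V/def2-TZVP on geometries from B3LYP-D3(BJ)/def2-SVP in the gas phase, and a barrier is counted from the minimum at the reactant end of the path. The calculation finds a reaction energy of 34.3 kcal/mol in electronic energy between the minima at the two ends of the path at ωB97M-V/def2-TZVP//B3LYP-D3(BJ)/def2-SVP in the gas phase. The climb itself comes out as a barrier in electronic energy above the minimum at the reactant end of the path at ωB97M-V/def2-TZVP//B3LYP-D3(BJ)/def2-SVP in the gas phase that comes to 75.9 kcal/mol. Against that number, the blind forecast of 42.0 kcal/mol for the barrier in electronic energy above the minimum at the reactant end of the path at ωB97M-V/def2-TZVP//B3LYP-D3(BJ)/def2-SVP in the gas phase came out 33.9 kcal/mol too low.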